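In `CO[c:3]1[cH:1][cH:5]c(=O)o[cH:9]1.C[C:7]#[C:4]C(F)(F)F>>CO[C:3]1=[CH:1][C@H:5]2C(=O)O[C@@H:9]1[C:7](C)=[C:4]2C(F)(F)F` you have two bonds to make, C5-C4 and C9-C7, and the remaining changes are changes of bond order. The step drawn here, read from left to right, is a Diels-Alder reaction of a 2-pyrone with an alkyne.

What is the pyrone here? `CO[c:3]1[cH:1][cH:5]c(=O)o[cH:9]1` is a six-membered ring of five carbon atoms and one oxygen atom. Walk round it from the ring oxygen: C9, C3, C1, C5, then the carbonyl carbon, which carries no label and is bonded back to the ring oxygen. Written with localised bonds, C3-C9 and C5-C1 are the double bonds of the ring, and C1-C3 is the single bond that joins them. What sits on these atoms? C3 bears the methoxy group, while C1, C5 and C9 each bear one hydrogen. C9 is also bonded to the ring oxygen, and C5 to the carbonyl carbon.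

And the alkyne? `C[C:7]#[C:4]C(F)(F)F` has its triple bond between C4 and C7. C4 bears the trifluoromethyl group and C7 bears a methyl group.

Which ends meet? C5 meets C4, the carbon with the trifluoromethyl group, and C9 meets C7, the carbon with the methyl group. C5 and C9 are the two ends of the four-carbon stretch C5, C1, C3, C9.

What becomes of the bonds inside that stretch? C5-C1 drops to a single bond, C3-C9 drops to a single bond, and C1-C3 rises to a double bond. In the alkyne, C4-C7 drops to a double bond. No bond breaks, and the ring ester group stays whole.

What is new in `CO[C:3]1=[CH:1][C@H:5]2C(=O)O[C@@H:9]1[C:7](C)=[C:4]2C(F)(F)F`? A bicyclic skeleton: C5 and C9 are now bridgeheads, each with its hydrogen, linked by three bridges of two atoms each, namely C1 and C3, the carbonyl carbon and the ring oxygen, and C4 and C7.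

Counted from the separated molecules; in this class two molecules meet at the saddle point; all at B3LYP-D3(BJ)/def2-SVP, geometries and harmonic frequencies too, as ideal gases at 298.15 K and 1 atm each. From electronic to Gibbs free energy a barrier adds three changes: zero-point energy, thermal enthalpy, and entropy times minus the temperature. In electronic energy 15.7 kcal/mol, in free energy 29.1 kcal/mol: this reaction's correction comes to +13.4 kcal/mol. By itself the entropy term is +13.0 kcal/mol: two molecules that moved freely are one unit at the saddle point, and that motion is now vibration. Four in five of 157 counted reactions of the class show a correction from +12.4 kcal/mol to +14.8 kcal/mol, median +13.5 kcal/mol; here it lies inside that range. A margin of 1.3 kcal/mol around the electronic barrier plus 13.5 kcal/mol took in at least four in five of these reactions: keep it for a further reaction. Here: 29.2 kcal/mol by the sum, 29.1 kcal/mol by the calculation: 0.1 kcal/mol apart, inside the margin.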